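Bonds to make and break in `Clc1ccc(C[S:2][O:7][CH2:6][C:5]#[CH:3])cc1>>Clc1ccc(C[S@:2]([CH:3]=[C:5]=[CH2:6])=[O:7])cc1`: C3-S2 has to form and C6-O7 has to break. The step drawn here, read from left to right, is a [2,3]-sigmatropic rearrangement of a propargylic sulfenate to an allenyl sulfoxide.

Notes for later, starting with the reactant. S2 is a divalent sulfur with two single bonds: one to O7, the other to the benzylic methylene of a para-chlorobenzyl group. O7 is singly bonded to C6, a methylene carbon with two hydrogens. C6 is joined to C5, which bears no hydrogen and carries the triple bond to C3, the terminal alkyne carbon with its one hydrogen. The reacting chain therefore runs S2, O7, C6, C5, C3. The benzylic methylene and the chlorinated benzene ring stay outside that chain, and none of their bonds is among those that change. No hydrogen moves either. The two ends of the chain, S2 and C3, are the atoms that have to bond. At the saddle point, S2, O7, C6, C5 and C3 form a ring of five atoms.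

Now the product, by what is new in it. C3-S2 is the new bond, and C6-O7 is lost, leaving O7 on sulfur alone. O7-S2 rises to a double bond, which makes a sulfoxide. C5-C6 rises to a double bond, and C3-C5 goes from triple to double, so C3, C5 and C6 make up an allene with C6 as its methylene end. S2 now bears O7, the benzylic methylene and C3, and it is drawn with a defined configuration.

Both barriers are electronic energies in the gas phase, counted from the reactant at its lowest located minimum, on geometries from B3LYP-D3(BJ)/def2-SVP. This step's barrier reads 24.7 kcal/mol at M06-2X/def2-TZVP and 23.1 kcal/mol at ωB97M-V/def2-TZVP, a move by -1.6 kcal/mol. In its class, 65 steps computed alike, the same change comes to -1.8 kcal/mol in the median and to between -2.5 kcal/mol and -1.5 kcal/mol in eight of ten: this step lies inside that span. The barrier at M06-2X/def2-TZVP with the class's median added came within 0.7 kcal/mol of the barrier at ωB97M-V/def2-TZVP in eight of ten or more of these steps: allow for as much on a next step of the class. For this step the sum is 22.9 kcal/mol and the barrier at ωB97M-V/def2-TZVP 23.1 kcal/mol: 0.2 kcal/mol apart, within the allowance; with nothing added the two barriers lie 1.6 kcal/mol apart; this step is one of the 65 steps counted.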